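Notes to self on the ring opening of `CN1[CH:4]2[CH:5]=[CH:2][C:1]21N` to `Cn1cccc1N`.

On seeing the structures, the forecaster thought of a three-membered ring and a four-membered ring sharing one bond, and it expected that cutting the shared bond would unfold both into a single five-membered conjugated ring. The forecaster reasoned that such an unfolding should release a great deal of energy. The forecaster argued that C1 could take on positive character as the shared bond stretches, since C1 is attached to the amino group and to the ring nitrogen. The forecaster pictured C4 accommodating the complementary negative or radical character, with help expected from the neighbouring vinylic carbon C5. To the forecaster, a bond polarized in this way would be assisted from both ends, so the forecaster expected the barrier to sit under what an unassisted opening of a four-membered ring would need. The forecaster also reasoned that the relief should set in at once along the path. Because of that and the expected release of energy, the forecaster judged that the transition state would be early, with the shared bond expected to be stretched only in part.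

What the drawing alone says: the labelled reactant is `CN1[CH:4]2[CH:5]=[CH:2][C:1]12N`. The ring nitrogen, C4 and C1 make up the small ring. C4, C5, C2 and C1 make up the four-membered ring. C1-C4 belongs to both rings, and C1-C4 breaks. The methyl group stays on the ring nitrogen and the amino group stays on C1.

Now the geometry. The calculation gives C1-C4 at 1.50 Å at the reactant end of the path. At the saddle point it gives C1-C4 at 1.85 Å at the transition state, with a single imaginary frequency of 555i cm-1. On that length: the blind forecast of 1.95 Å for C1-C4 at the transition state is 0.10 Å longer than the calculated value and counts as a hit.

Next the energy. The convention for these notes: unless something else is named, an energy here is an electronic energy at M06-2X/def2-TZVP on geometries from B3LYP-D3(BJ)/def2-SVP in the gas phase, and a barrier is counted from the minimum at the reactant end of the path. The calculation gives a 17.5 kcal/mol barrier in electronic energy above the minimum at the reactant end of the path at M06-2X/def2-TZVP//B3LYP-D3(BJ)/def2-SVP in the gas phase. On the barrier: the blind forecast of 17.0 kcal/mol for the barrier in electronic energy above the minimum at the reactant end of the path at M06-2X/def2-TZVP//B3LYP-D3(BJ)/def2-SVP in the gas phase lies 0.5 kcal/mol under the calculated value and counts as a hit. For the whole step the calculation gives a reaction energy of -78.0 kcal/mol in electronic energy between the minima at the two ends of the path at M06-2X/def2-TZVP//B3LYP-D3(BJ)/def2-SVP in the gas phase.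

How is the path built? According to the calculation, the path has a single stage.

For the electronic bookkeeping, charges are IAO charges and bond orders are Wiberg bond orders in the IAO basis, at B3LYP-D3(BJ)/def2-SVP. For C1 the calculation gives 0.22 e on C1 at the reactant end of the path and 0.32 e on C1 at the transition state. For C4 it gives -0.10 e on C4 at the reactant end of the path and -0.27 e on C4 at the transition state. Then the bond orders at the saddle point. The calculation gives a C1-C4 bond order of 0.47 and a C1-C2 bond order of 0.97. It also gives a C2-C5 bond order of 1.71 and a C4-C5 bond order of 1.16. How far along is the breaking bond? By the calculated bond orders, C1-C4 has covered 55% of the way to its product bond order. On the position of the transition state: the blind forecast that the transition state would be early does not hold: the saddle point is central.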